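Read from the drawing, the diazene `[H]/N=[N:8]/[CH:3](C)C` carries on N8 a carbon, C3, that bears two methyl groups and a hydrogen, and the other nitrogen of its double bond bears a hydrogen; in formamide, `N[CH:1]=[O:7]`, C1 bears an amino group and a hydrogen and is doubly bonded to O7. The product as drawn is `[H]/N=[N:8]\[CH:1](N)[O:7][CH:3](C)C`. The bonds that change in this step: a carbon-nitrogen bond forms, a carbon-oxygen bond forms, a carbon-nitrogen bond breaks and a carbon-oxygen double bond becomes a single bond; the members of its class, steps that start from two molecules, drawn from a public data set and recomputed here, share this pattern. The sorting looks at the changing bonds and at which of them share an atom, at nothing beyond in the molecules; the members hold up to 10 non-hydrogen atoms. Each molecule supplies two reacting atoms: N8 and C3 from the diazene, C1 and O7 from formamide. On the diazene side, C3 is an isopropyl carbon attached to N8, and C3-N8 breaks. On the formamide side, O7 is the doubly bonded end of the carbonyl group, and C3-O7 forms there. C1, the carbon that bears the amino group, takes up N8: N8-C1 forms, and C1-O7 drops to a single bond. At the saddle point C1, O7, C3 and N8 form a ring of four atoms. The product is new in two bonds: C1 now bears the amino group, the hydrogen, N8 and O7, and O7 joins C1 to C3 as the oxygen of an ether link. The two barriers told here count from the separated molecules; in this class two molecules meet at the saddle point; all at B3LYP-D3(BJ)/def2-SVP, geometries and harmonic frequencies too, as ideal gases at 298.15 K and 1 atm each. To reach a free energy of activation the electronic barrier is corrected for zero-point energy, for thermal enthalpy and, through minus the temperature times its change, for entropy. For this step the calculation gives 60.7 kcal/mol in electronic energy and 73.3 kcal/mol in free energy: its correction is +12.6 kcal/mol. Two molecules become one unit at the saddle point, so free motion turns into vibration: the entropy term alone comes to +13.1 kcal/mol. Among 120 steps of this class the correction runs from +11.8 kcal/mol to +15.4 kcal/mol in four cases of five, with +14.0 kcal/mol as its median; the step told here lies inside that range. Adding 14.0 kcal/mol to the electronic barrier of each of these steps gave the one in free energy to within 2.2 kcal/mol in at least four cases in five: the margin to keep. Here: 74.7 kcal/mol by the sum, 73.3 kcal/mol by the calculation: 1.4 kcal/mol apart, inside the margin. This step's electronic barrier is better taken from ωB97M-V/def2-TZVP, which on the same geometries gives 68.6 kcal/mol.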